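`COC[C+]([CH:3]=[CH2:7])[CH:4]=[CH2:8]>>COCC1=[CH:4][CH2:8][CH2:7][CH+:3]1`

`Fc1ccc([C+]([CH:3]=[CH2:7])[CH:4]=[CH2:8])cc1>>Fc1ccc(C2=[CH:4][CH2:8][CH2:7][CH+:3]2)cc1`

The two reactions drawn here belong to one class: read from left to right, each is a 4 pi electrocyclic ring closure of a pentadienyl cation.

The single change between the two structures is the group on the central carbon of the five-carbon chain: a methoxymethyl group in the methoxymethyl member, a 4-fluorophenyl group in the 4-fluorophenyl member. In the methoxymethyl member this group is joined through its methylene carbon, which carries the ether oxygen and its methyl group. In the 4-fluorophenyl member it is joined through a benzene ring carbon, with fluorine on the ring carbon opposite. Each reactant is a cation with the formal positive charge on that central carbon, which carries two arms: C3 double-bonded to C7, and C4 double-bonded to C8. C7 and C8 are the terminal methylene carbons of the chain. In both members the ring closes by one new bond, C7-C8, and no bond breaks. C3-C7 drops to a single bond, and C4-C8 drops to a single bond. A double bond now joins C4 to the carbon that carries the group, and the formal positive charge stands on C3. The group sits next to C3 and C4, two bonds from each end of the new bond. Each product is a ring of five carbon atoms with one double bond and the changed group on a ring carbon of that double bond.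

Either member's barrier starts from the reactant at its lowest located minimum; the numbers compared are electronic energies in the gas phase; no lower barrier is named where the two lie within 1.0 kcal/mol; each structure is the one optimised at B3LYP-D3(BJ)/def2-SVP, whatever the level of its energy. At B3LYP-D3(BJ)/def2-SVP the calculation gives 8.6 kcal/mol for the methoxymethyl member and 14.9 kcal/mol for the 4-fluorophenyl member: the methoxymethyl member has the lower barrier, by 6.3 kcal/mol. At B3LYP-D3(BJ)/def2-TZVP the barrier is 8.3 kcal/mol for the methoxymethyl member and 15.0 kcal/mol for the 4-fluorophenyl member: the methoxymethyl member has the lower barrier, by 6.7 kcal/mol. The methoxymethyl member's barrier moves by -0.3 kcal/mol from B3LYP-D3(BJ)/def2-SVP to B3LYP-D3(BJ)/def2-TZVP, the 4-fluorophenyl member's by +0.1 kcal/mol; the 4-fluorophenyl member's barrier less the methoxymethyl member's makes a gap of +6.3 kcal/mol before the change and of +6.7 kcal/mol after, a move of 0.4 kcal/mol. For the 72 pairs counted in this class, which 38 reactions make up, a barrier's move has a median size of 0.2 kcal/mol, a gap's move one of 0.3 kcal/mol, and eight of ten gaps move by no more than 0.7 kcal/mol; 61 of the pairs have a gap that is called at B3LYP-D3(BJ)/def2-SVP: at B3LYP-D3(BJ)/def2-TZVP the order is kept in 59 of these, turned round in none and too close to call in 2; this pair is among those counted. When a further pair of the class is taken up, the gap at B3LYP-D3(BJ)/def2-TZVP is usually found within 0.7 kcal/mol of the gap at B3LYP-D3(BJ)/def2-SVP; a single barrier moves no further here than a gap: 0.2 kcal/mol in the median against 0.3 kcal/mol; these numbers leave aside how near either level comes to the truth. The gap of this pair moves by 0.4 kcal/mol, which lies within the 0.7 kcal/mol that covers eight cases of ten; the order of the two holds, with the methoxymethyl member the lower at B3LYP-D3(BJ)/def2-SVP as at B3LYP-D3(BJ)/def2-TZVP.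

How often such an estimate holds was counted on some computed cases of the class; for further cases it may hold less often.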